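`[H]/N=[C:6](\OC=O)[C:5]#[N:8]`

C6-N8 forms and C6-C5 breaks in the reaction as drawn: `[H]/N=[C:6](\OC=O)[C:5]#[N:8]>>N=[C:6](OC=O)[N+:8]#[C-:5]`. The bonds that change in this step: a carbon-nitrogen bond forms and a carbon-carbon bond breaks; the members of its class, steps that start from one molecule, drawn from two public data sets and recomputed here, share this pattern. In the steps of one class the same bonds change and the same ones share an atom; the members have at most 10 non-hydrogen atoms. The reactant is a single open-chain molecule built around C6, a carbon with three substituents. One is an imine nitrogen, doubly bonded to C6 and carrying one hydrogen. Another is an oxygen that links C6 to a formyl group, whose carbon bears a hydrogen and a doubly bonded oxygen. The remaining substituent is the cyano group, attached through C5, with N8 as its terminal atom, triply bonded to C5. No atom of the reactant is drawn with a formal charge. In this structure C6 and N8 are joined only through C5. Three atoms take part in the bond changes, C5, C6 and N8, and at the saddle point they form a ring of three atoms. New in the product is the C6-N8 bond: N8 now stands between C6 and C5 and bears a formal positive charge. C5, bonded to N8 alone, is the terminal atom and bears a formal negative charge. The substituent on C6 is now an isocyano group. B3LYP-D3(BJ)/def2-SVP, gas phase, for energies, geometries and harmonic frequencies alike; in this class one molecule passes through the saddle point, and both barriers count from the minimum at the reactant end of the path. Vibrations keep half a quantum each even at absolute zero: the zero-point energy; its change on the way to the saddle point goes into the barrier. With zero-point energy the barrier of this step reads 54.8 kcal/mol, in electronic energy 56.8 kcal/mol: they differ by the correction, -2.0 kcal/mol. Among 250 steps of this class the correction runs from -3.1 kcal/mol to -1.7 kcal/mol in four cases of five, with -2.1 kcal/mol as its median; the step told here lies inside that range. An estimate for a further step of the class: its electronic barrier with 2.1 kcal/mol taken off, give or take 1.0 kcal/mol; at least four counted steps in five bear that out. Applied here the rule yields 54.7 kcal/mol, the calculation 54.8 kcal/mol; that leaves 0.1 kcal/mol, which is inside the margin.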